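On seeing `C[CH:9]=[N+:4]=[N-:7].C/[CH:6]=[CH:8]/[N+](=O)[O-]>>C[C@@H:9]1[N:4]=[N:7][C@@H:8]([N+](=O)[O-])[C@@H:6]1C`, the forecaster thought that the three-atom diazo unit would add across the double bond and close a five-membered ring with two adjacent nitrogens. As drawn, from left to right, this step is a 1,3-dipolar cycloaddition of a diazo compound to an alkene. Partner A is `C[CH:9]=[N+:4]=[N-:7]`, which bears N4, N7 and C9, and partner B is `C/[CH:6]=[CH:8]/[N+](=O)[O-]`, which bears C6 and C8. The drawing fixes some things at once. Two bonds form, C9-C6 and N7-C8, and the new ring holds C9, N4, N7, C8 and C6. The nitro group stands on C8, one methyl group stands on C6, and the other stands on C9. The drawing leaves open how the two new bonds share the work, how high the climb is and where on the path the transition state lies.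

What has to be known about the ends of partner A? The forecaster reasoned that C9 would be its nucleophilic end. What about partner B? The forecaster reasoned that the nitro group would make the alkene strongly electron-poor and that C6 would be the electrophilic site. The main electron flow should then run from C9 into C6. C9-C6 should be well advanced at the transition state, while N7-C8 should lag and still be long. The forecaster expected a considerably longer nitrogen-carbon distance than carbon-carbon distance, since the nitro group would impose that unevenness.

And the height? The forecaster reasoned that the nitro group would pull the alkene's empty orbital down and make the addition fast. It expected the methyl group on C9 to make the dipole a better donor. The methyl group on C6 should offset part of that gain by hindering the approach. From these considerations the forecaster expected one figure for the barrier above the weakly bound complex.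

Where should the transition state lie? The forecaster argued that forming two sigma bonds at the cost of two pi bonds would make the step strongly exothermic. It reasoned that the ring would then be far from closed and the alkene only partly pyramidalized. It concluded that the transition state would be early.

Each of these points now needs its number. Does the path pass through an intermediate, or through one saddle point alone? The path has a single stage, and the transition state has a single imaginary frequency of 394i cm-1. Which bond carries the motion in that mode? C9-C6 makes up 70% of the stretching of the two forming bonds in the imaginary mode, and N7-C8 makes up 30% of the stretching of the two forming bonds in the imaginary mode.

How far apart are the reacting ends at that point? The calculation has C9-C6 measuring 2.15 Å at the transition state. For the carbon-carbon contact, the forecast of 2.20 Å for C9-C6 came out 0.05 Å too long, which counts as a hit. In the optimised structure the other contact appears as N7-C8 measuring 2.45 Å. The forecast of 2.60 Å for N7-C8 came out 0.15 Å too long, which counts as a hit. What are these distances in the finished ring? The closed ring has C9-C6 measuring 1.55 Å at the product end of the path and N7-C8 measuring 1.50 Å.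

A distance leaves a further question: how much bond is present at the saddle point? To answer it, the charges are IAO charges and the bond orders are of Wiberg's kind, in the IAO basis, at B3LYP-D3(BJ)/def2-SVP. The forming bonds stand at a C9-C6 bond order of 0.40 at the transition state and an N7-C8 bond order of 0.21. Among the old bonds the computed structure has a C9-N4 bond order of 1.24, a C6-C8 bond order of 1.48 and an N4-N7 bond order of 2.35. C9-C6 has made 40% of its change in bond order, and N7-C8 has made 21% of its change in bond order. The two forming bonds have made 30% of their change in bond order on average. What does that make of the position on the path? The blind forecast that the transition state would be early holds: the transition state is early.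

Energies need their terms, and here the level is ωB97M-V/def2-TZVP//B3LYP-D3(BJ)/def2-SVP in the gas phase, the energies are given in electronic energy with zero-point energy and a barrier is counted from the complex of the two partners, unless something else is named. The whole step comes with a reaction energy that comes to -28.9 kcal/mol between the minima at the two ends of the path, in electronic energy with zero-point energy at ωB97M-V/def2-TZVP//B3LYP-D3(BJ)/def2-SVP in the gas phase. What pays for reaching the saddle point? The 14.9 kcal/mol of electronic energy to distort partner A, the 10.5 kcal/mol of electronic energy to distort partner B and the electronic interaction energy of -20.4 kcal/mol between them add up to the barrier of 5.0 kcal/mol in electronic energy above the separated molecules at B3LYP-D3(BJ)/def2-SVP in the gas phase. How high does the saddle point stand above the complex? The calculation finds a barrier of 13.7 kcal/mol above the complex of the two partners, in electronic energy with zero-point energy at ωB97M-V/def2-TZVP//B3LYP-D3(BJ)/def2-SVP in the gas phase. The blind forecast of 11.0 kcal/mol for the barrier in electronic energy with zero-point energy above the complex of the two partners at ωB97M-V/def2-TZVP//B3LYP-D3(BJ)/def2-SVP in the gas phase came out 2.7 kcal/mol too low.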